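Before any number, what do the structures themselves show? In `CC[S@@:5](=O)[O:6][CH2:9][C:3]#[C:8]c1ccccc1OC>>CC[S:5](=O)(=[O:6])[C:8](c1ccccc1OC)=[C:3]=[CH2:9]` the sulfur S5 carries an ethyl group, a doubly bonded oxygen and O6. O6 links the sulfur to the methylene carbon C9, and C9 stands on C3, which is joined by a triple bond to C8. C8 carries a phenyl ring with a methoxy group on the ring carbon next to the point of attachment.

The step drawn here, read from left to right, is a [2,3] rearrangement of a propargyl sulfinate to an allenyl sulfone.

Read from the drawing, C8-S5 forms and C9-O6 breaks. C3-C9 rises to a double bond, and so does O6-S5, while C3-C8 drops from a triple to a double bond. A drawing carries no energy, and a saddle point has to be located. At the saddle point the reacting atoms form a ring of five atoms: S5, O6, C9, C3 and C8. The saddle point and the minima on both sides were optimised at B3LYP-D3(BJ)/def2-SVP; every other level here is a single point on those geometries.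

What has to be known, then? How high is the barrier at the level that produced the structures? What do the two other levels give for it? Where does the product end up relative to the reactant at each of them?

Energies are given in electronic energy at B3LYP-D3(BJ)/def2-SVP in the gas phase and a barrier is counted from the reactant at its lowest located minimum, unless something else is named. The step from left to right carries a 33.7 kcal/mol barrier at B3LYP-D3(BJ)/def2-SVP in the gas phase, in electronic energy, above the reactant at its lowest located minimum. What becomes of that number at a second level? The first single point returns a 35.9 kcal/mol barrier at M06-2X/def2-TZVP//B3LYP-D3(BJ)/def2-SVP in the gas phase, in electronic energy, above the reactant at its lowest located minimum. And at the third level? The remaining single point returns a 28.5 kcal/mol barrier at PBE0-D3(BJ)/def2-TZVP//B3LYP-D3(BJ)/def2-SVP in the gas phase, in electronic energy, above the reactant at its lowest located minimum.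

A barrier says nothing yet about the two ends of the step. What separates reactant and product? The optimised minima carry a 0.4 kcal/mol reaction energy at B3LYP-D3(BJ)/def2-SVP in the gas phase, in electronic energy, between the reactant and the product, each at its lowest located minimum. The first single point brings a -7.5 kcal/mol reaction energy at M06-2X/def2-TZVP//B3LYP-D3(BJ)/def2-SVP in the gas phase, in electronic energy, between the reactant and the product, each at its lowest located minimum. The second brings a -14.7 kcal/mol reaction energy at PBE0-D3(BJ)/def2-TZVP//B3LYP-D3(BJ)/def2-SVP in the gas phase, in electronic energy, between the reactant and the product, each at its lowest located minimum.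

One thing remains to be pinned down: how large is each gap from the level that gave the structures?

Set against B3LYP-D3(BJ)/def2-SVP, M06-2X/def2-TZVP//B3LYP-D3(BJ)/def2-SVP raises the barrier, counted from the reactant at its lowest located minimum, by 2.2 kcal/mol; both barriers are in electronic energy in the gas phase. Set against B3LYP-D3(BJ)/def2-SVP, PBE0-D3(BJ)/def2-TZVP//B3LYP-D3(BJ)/def2-SVP lowers the barrier, counted from the reactant at its lowest located minimum, by 5.2 kcal/mol; both barriers are in electronic energy in the gas phase.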